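`O=c1o[cH:2][cH:3][cH:8][c:5]1C(F)(F)F.Br[C:7]#[CH:9]`

The bonds at issue join the labelled atoms C5 and C9, and C2 and C7, in the reaction as drawn: `O=c1o[cH:2][cH:3][cH:8][c:5]1C(F)(F)F.Br[C:7]#[CH:9]>>O=C1O[C@@H:2]2[CH:3]=[CH:8][C@@:5]1(C(F)(F)F)[CH:9]=[C:7]2Br`. As drawn, from left to right, this step is a Diels-Alder reaction of a 2-pyrone with an alkyne. The pyrone ring is built from one oxygen atom and five carbon atoms, with a carbonyl carbon next to the ring oxygen. C2, bearing one hydrogen, stands on the other side of that oxygen; C5 is bonded to the carbonyl carbon and carries a trifluoromethyl group. C3 and C8, each with one hydrogen, link C2 to C5. The alkyne is bromoethyne: C7 carries the bromine atom, C9 a hydrogen atom, and a triple bond joins them. On the product side stands one molecule, a bicyclic lactone. C5-C9 is a new bond, and C2-C7 is a new bond; no bond is drawn as broken. C5 and C2 are the two bridgeheads, linked by three bridges of two atoms each: the ring oxygen with the carbonyl carbon, C3 with C8, and C7 with C9. C3-C8 rises to a double bond, while C5-C8 and C3-C2 each drop to a single bond. C9-C7 is drawn as a double bond on the product side, and the bromine-bearing C7 is the atom bonded to C2. The geometries come from B3LYP-D3(BJ)/def2-SVP and stay the same at both levels; the energies are electronic, in the gas phase; each reaction energy is taken between the separate, relaxed molecules of the two sides. For this step the calculation gives a reaction energy of -42.7 kcal/mol at B3LYP-D3(BJ)/def2-SVP and of -45.0 kcal/mol at ωB97M-V/def2-TZVP; that is a shift of -2.3 kcal/mol. In this class, with 389 steps counted, the shift has a median of -2.1 kcal/mol, eight of ten from -3.2 kcal/mol to -1.2 kcal/mol; among those counted, this step lies inside that span. With a further step of this class in hand, the class's rule gives its reaction energy at ωB97M-V/def2-TZVP as the one at B3LYP-D3(BJ)/def2-SVP less 2.1 kcal/mol; the margin is 1.1 kcal/mol, that span's farthest reach from its median; the margin tells how well the one level can stand in for the other in this class, not how accurate either is. For this step the rule yields -42.7 kcal/mol less 2.1 kcal/mol, that is -44.8 kcal/mol, where ωB97M-V/def2-TZVP gives -45.0 kcal/mol; 0.2 kcal/mol apart, inside the margin.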